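`C[C@@:9]1(c2cccc([N+](=O)[O-])c2)[CH:3]=[CH:2][CH2:7]1>>C/[C:9](c1cccc([N+](=O)[O-])c1)=[CH:3]/[CH:2]=[CH2:7]`

`C[C@:9]1([N+](=O)[O-])[CH:3]=[CH:2][CH2:7]1>>C/[C:9]([N+](=O)[O-])=[CH:3]/[CH:2]=[CH2:7]`

Read from left to right, both reactions drawn here are of one class: each is an electrocyclic ring opening of a cyclobutene.

A single group on C9 separates the two structures: the 3-nitrophenyl member carries a 3-nitrophenyl ring there, and the nitro member carries a nitro group. In the 3-nitrophenyl member a carbon of the benzene ring is bonded to C9, and the nitro group of that ring stands meta to this carbon, two ring bonds away. In the nitro member the nitrogen of the group is bonded directly to C9. Each reactant is a cyclobutene, a four-membered carbon ring with one double bond. Its ring runs from C9 through C3 and C2 to C7, with the double bond between C3 and C2; C7 is a methylene, and C9 also bears a methyl group. In both reactions C9-C7 breaks and the ring opens. In the same step C9-C3 rises to a double bond, C2-C7 rises to a double bond, and C3-C2 drops to a single bond. The changed group therefore sits directly on a reacting atom, one end of the breaking bond. Each product is an open-chain conjugated diene that ends in the methylene C7 and keeps the methyl group and the changed group on C9.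

The zero of both barriers is the reactant at its lowest located minimum; every barrier below is an electronic energy in the gas phase; at 1.0 kcal/mol or less a gap counts as too close to call; one set of geometries, from B3LYP-D3(BJ)/def2-SVP, serves both levels.

At B3LYP-D3(BJ)/def2-SVP the barrier is 32.7 kcal/mol for the 3-nitrophenyl member and 35.4 kcal/mol for the nitro member: the two lie 2.7 kcal/mol apart, and the 3-nitrophenyl member has the lower barrier.

The 3-nitrophenyl member's barrier stands at 30.7 kcal/mol and the nitro member's at 33.8 kcal/mol at B3LYP-D3(BJ)/def2-TZVP; the 3-nitrophenyl member's is the lower by 3.1 kcal/mol.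

Set against B3LYP-D3(BJ)/def2-SVP, B3LYP-D3(BJ)/def2-TZVP moves the 3-nitrophenyl member's barrier by -2.0 kcal/mol and the nitro member's by -1.6 kcal/mol; with its sign, as the nitro member's barrier less the 3-nitrophenyl member's, the gap reads +2.7 kcal/mol and then +3.1 kcal/mol: a move of 0.4 kcal/mol.

For the 177 pairs counted in this class, which 120 reactions make up, a gap moves by 0.1 kcal/mol in the median where a barrier moves by 2.2 kcal/mol (sizes alone), and by 0.4 kcal/mol or less in eight pairs of ten; of the 110 pairs whose gap is called at B3LYP-D3(BJ)/def2-SVP, the order is kept at B3LYP-D3(BJ)/def2-TZVP by 98, turned round by none and too close to call for 12; this pair is among those counted.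

When a further pair of the class is taken up, what the gap is at B3LYP-D3(BJ)/def2-SVP serves as the estimate at B3LYP-D3(BJ)/def2-TZVP, and 0.4 kcal/mol is what eight of ten keep within; a single barrier is another matter: its median move, 2.2 kcal/mol, is at least twice the gap's, 0.1 kcal/mol; the 0.4 kcal/mol comes from the spread of the gaps' moves and holds nothing of the error of either level.

This pair's own move of the gap, 0.4 kcal/mol, lies within the 0.4 kcal/mol of eight in ten; the 3-nitrophenyl member has the lower barrier at B3LYP-D3(BJ)/def2-SVP and at B3LYP-D3(BJ)/def2-TZVP alike: the order holds.

How often such an estimate holds was counted on some computed cases of the class; for further cases it may hold less often.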